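In `COC(=O)[C:6]([C:1](C)=[CH2:2])=[CH2:3].FC(F)[CH:9]=[O:5]>>COC(=O)[C:6]1=[C:1](C)[CH2:2][O:5][C@H:9](C(F)F)[CH2:3]1`, the ester group stands on C6 and a methyl group on C1, the two inner carbons of the diene, and C2 and C3 are its methylene ends. On the other molecule, the difluoromethyl group stands on C9, the carbonyl carbon, and O5 is the carbonyl oxygen.

Which bonds change as drawn? C3-C9 forms and C2-O5 forms, and these two new bonds close a six-membered ring in the product, with O5 as its one heteroatom. C6-C1 rises to a double bond, while C3-C6, C1-C2 and C9-O5 each drop to a single bond. The step drawn here, read from left to right, is a hetero-Diels-Alder reaction of a diene with a heterodienophile.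

Where do the structures of the calculation come from? The saddle point and the minima on both sides were optimised at B3LYP-D3(BJ)/def2-SVP, and every other level here is a single point on those geometries. At the saddle point the reacting atoms form a ring of six atoms, and the shape is exo, with the difluoromethyl group as the reference group.

How high is the barrier at each level? Energies are given in electronic energy at B3LYP-D3(BJ)/def2-SVP in the gas phase and a barrier is counted from the separated molecules, unless something else is named. For the level of the optimisation, the climb to the saddle point comes out as an 11.4 kcal/mol barrier above the separated molecules, in electronic energy at B3LYP-D3(BJ)/def2-SVP in the gas phase. A first single point yields a 9.8 kcal/mol barrier above the separated molecules, in electronic energy at PBE0-D3(BJ)/def2-SVP//B3LYP-D3(BJ)/def2-SVP in the gas phase. A second single point yields an 18.7 kcal/mol barrier above the separated molecules, in electronic energy at M06-2X/def2-TZVP//B3LYP-D3(BJ)/def2-SVP in the gas phase.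

What separates the two ends of the step? Starting again from the level of the optimisation, the calculation has a -39.9 kcal/mol reaction energy between the separate, relaxed molecules of the two sides, in electronic energy at B3LYP-D3(BJ)/def2-SVP in the gas phase. The first single point brings a -48.9 kcal/mol reaction energy between the separate, relaxed molecules of the two sides, in electronic energy at PBE0-D3(BJ)/def2-SVP//B3LYP-D3(BJ)/def2-SVP in the gas phase. The second brings a -39.5 kcal/mol reaction energy between the separate, relaxed molecules of the two sides, in electronic energy at M06-2X/def2-TZVP//B3LYP-D3(BJ)/def2-SVP in the gas phase.

How far, and in which direction, does each barrier stand from the one at the level of the optimisation? Taking the levels in the same order, with B3LYP-D3(BJ)/def2-SVP as the reference, PBE0-D3(BJ)/def2-SVP//B3LYP-D3(BJ)/def2-SVP gives a barrier, counted from the separated molecules, that is 1.6 kcal/mol lower, in electronic energy in the gas phase. For the remaining level, with B3LYP-D3(BJ)/def2-SVP as the reference, M06-2X/def2-TZVP//B3LYP-D3(BJ)/def2-SVP gives a barrier, counted from the separated molecules, that is 7.3 kcal/mol higher, in electronic energy in the gas phase.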